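How high is the barrier when one aromatic ring turns past another? I start with the drawings. First comes `[cH:2]1[c:5](-[c:4]2[c:7]([Cl:8])ccc[cH:1]2)[c:10]2n(c(cc[n:9]2)[C@](Cc2ccccc2)(C)C(OCC)=O)n1`, molecule A. Then comes `c12[nH]c(Cc3c[n:12]4[c:18](-[c:16]5[c:14]([Cl:17])cc(OC)c(OC)[cH:15]5)[cH:13]ccc4n3)nc2nc(cc1)Cl`, molecule B. The step, each time, is the passage of two joined aromatic rings through a common plane. I want numbers for that motion. Behind both energies and geometries stands a neural network potential, OrbMol v2. Now I check the moving part in each drawing. In both, a single bond joins a benzene ring carrying a chlorine to a fused bicycle with a bridgehead nitrogen. That much is shared. The difference sits at the fused end. In molecule A, C5 is a member of the five-membered ring of the bicycle. In molecule B, C18 is a member of the six-membered ring, and it is bonded directly to the bridgehead. The benzene ring of molecule B also carries a pair of methoxy groups. The outer groups differ as well. Molecule A has an ethyl ester and a benzyl group on a stereocentre attached to its six-membered ring. Molecule B has a methylene link from its five-membered ring to a second fused bicycle carrying a chlorine.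

I take molecule A first and name the neighbours of its axis. Next to the axis of molecule A, C10 belongs to a fused ring, C2 bears a hydrogen, C7 bears a chlorine and C1 bears a hydrogen. Now I turn the ring until both rings share a plane. Who meets whom? In the flat form of molecule A C10 lines up with C1, and C2 with C7. I follow the angle next. In the form it leaves the twist about C5-C4 of molecule A is about 40°, at the saddle point 0°, in the form it reaches about 40°. The dihedral angle C10-C5-C4-C7 of molecule A is 180° at the saddle. Then I go through the contacts. Where C10 of molecule A passes C1, the nearest approach is N9···H1 at 2.18 Å. Where C2 of molecule A passes C7, H2···Cl8 closes to 2.46 Å in the transition structure. I also read the bond itself and the angle beside it. At the saddle point C5-C4 of molecule A comes to 1.48 Å; it is 1.47 Å in the form it leaves and 1.47 Å in the form it reaches. The angle C5-C4-C1 of molecule A is 119° at all three points. Now the energy. Gas-phase electronic energy is meant, counted from the starting minimum. I find a saddle point 2.2 kcal/mol above the start for molecule A. A single starting conformer stands behind each barrier. The end minus the start of molecule A comes to 0.0 kcal/mol, and the two count as level. The potential stands in for ωB97M-V with def2-TZVPD. I write that number down and move on.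

Here the axis is C16-C18, and I repeat the walk. Around C16-C18 of molecule B, N12 belongs to a fused ring, C13 bears a hydrogen, C14 bears a chlorine and C15 bears a hydrogen. Which pairs meet this time? In the flat form of molecule B C14 lines up with C13, and C15 with N12. I trace the angle again. The twist about C16-C18 of molecule B goes from about 65° in the form it leaves to 7° at the saddle point and to about 65° in the form it reaches. I turn to the chlorine side. At the saddle point, where C14 of molecule B meets C13, Cl17···H13 is down to 2.22 Å. Last comes the top of this path. I read off a climb of 18.8 kcal/mol to the saddle point for molecule B. The end of molecule B lies at 0.2 kcal/mol against the start, which counts as level. Each molecule has a single located saddle point here, and more may exist. I set both numbers side by side. Molecule A passes over a barrier 16.6 kcal/mol lower than that of molecule B. I keep one last line in my notes. The molecules differ in more than the groups next to the axis.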